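Which bonds between which labelled atoms have to be made, and which have to change, in this step: `C[Si](C)(C)[C:8]#[N+:4][O-:9].COC(=O)[C:2]#[C:5]C(F)(F)F>>COC(=O)[c:2]1[o:9][n:4][c:8]([Si](C)(C)C)[c:5]1C(F)(F)F`?

The step drawn here, read from left to right, is a 1,3-dipolar cycloaddition of a nitrile oxide to an alkyne.

Two bonds have to be made, so let us take them patiently, one at a time. C8-C5 forms between the carbon of the nitrile oxide and one carbon of the alkyne. O9-C2 forms between the oxygen of the nitrile oxide and the other carbon of the alkyne. Two bonds already present change as well. C8-N4 is a triple bond in the nitrile oxide and drops to a double bond. C5-C2 is a triple bond in the alkyne and also drops to a double bond. N4-O9 stands as a single bond on both sides of the arrow as drawn.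

Now look at what sits on these atoms. In the nitrile oxide, C8 carries a trimethylsilyl group, N4 bears a formal positive charge and O9 bears a formal negative charge. In the alkyne, C2 carries a methyl ester group through its carbonyl carbon, and C5 carries a trifluoromethyl group. The two ends of the alkyne therefore bear different groups, and the labels tell us which end meets which atom: C5 meets C8, and C2 meets O9.

The product has a new five-membered ring made of O9, N4, C8, C5 and C2, and the formal charges are gone. C2 now bears O9 and the ester group, while C5 bears C8 and the trifluoromethyl group.

Gas phase, electronic energies, barriers from the separated molecules; the geometries come from B3LYP-D3(BJ)/def2-SVP. Between B3LYP-D3(BJ)/def2-SVP and ωB97M-V/def2-TZVP this step's barrier moves by +5.5 kcal/mol: from 7.8 kcal/mol to 13.3 kcal/mol. Over 107 steps of the class, computed alike, that change has a median of +4.4 kcal/mol; its middle eight tenths run from +3.4 kcal/mol to +6.1 kcal/mol: this step lies inside that span. A next step of this class computed alike: its barrier at B3LYP-D3(BJ)/def2-SVP plus the class's median, give or take 1.7 kcal/mol, is what to expect at ωB97M-V/def2-TZVP: it held in eight of ten or more of these steps. Tried on this step: 12.2 kcal/mol expected, 13.3 kcal/mol found at ωB97M-V/def2-TZVP: off by 1.1 kcal/mol, inside the allowance.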